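Start with the groups at the reacting atoms in `COC(=O)C[N-:1]/[N+:7](C)=[N:3]/C.C[CH:2]=[CH2:8]>>COC(=O)C[N:1]1[N:7](C)[N:3](C)[CH2:8][C@@H:2]1C`. As drawn, from left to right, this step is a 1,3-dipolar cycloaddition of an azimine to an alkene. On the left, the azimine `C/[N:3]=[N+:7](\C)[N-:1]CC(=O)OC` is an open chain of three nitrogens. Its end atom N1 carries the negative formal charge and a methylene group that leads on to a methyl ester. The middle atom N7 carries the positive formal charge and a methyl group. The other end, N3, carries a methyl group of its own and is drawn double-bonded to N7. The partner is propene, `[CH2:8]=[CH:2]C`: C2 bears a methyl group and one hydrogen, and C8 is the bare methylene end of the double bond. On the right, `COC(=O)C[N:1]1[C@@H:2](C)[CH2:8][N:3](C)[N:7]1C` is a neutral ring of five atoms, with three nitrogens in a row and two carbons. Two bonds form: N1-C2 and N3-C8 are new. The two drawn double bonds are gone: N3-N7 drops to a single bond, and C8-C2 drops to a single bond. Each of the three ring nitrogens has three single bonds and no formal charge. The product is drawn with C2 as a stereocentre, its configuration specified.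

By reaction energy is meant the difference between the separate, relaxed molecules of the two sides; the geometries come from B3LYP-D3(BJ)/def2-SVP and stay the same at both levels; the comparison is of electronic energies in the gas phase. This step's reaction energy is -32.6 kcal/mol at M06-2X/def2-TZVP and -34.0 kcal/mol at ωB97M-V/def2-TZVP: a shift of -1.4 kcal/mol. For this class (232 counted steps), shifts run from -2.6 kcal/mol to -1.2 kcal/mol in eight cases of ten, with a median of -2.1 kcal/mol; among those counted, this step lies inside that span. For a further step of this class, take 2.1 kcal/mol off the value at M06-2X/def2-TZVP, and the result estimates its reaction energy at ωB97M-V/def2-TZVP, allowing 0.9 kcal/mol, that span's farthest reach from its median; such a margin covers the move from one level to the other and says nothing of the error left at the second. On this step: -32.6 kcal/mol less 2.1 kcal/mol gives -34.7 kcal/mol, against -34.0 kcal/mol at ωB97M-V/def2-TZVP, a gap of 0.7 kcal/mol, inside the margin.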